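The structure for discussion is this one: `Cc1c[c:5]([CH:6]2CCN(C(=O)[C@@H]3CN(C(C)(C)C)C[C@H]3c3ccc(F)cc3F)CC2)[n:2](-[c:7]2[cH:3]cc(Cl)c[c:9]2[Cl:8])[n:4]1`. Read from the far end, a tert-butyl group sits on the nitrogen of a pyrrolidine, whose ring carbons carry a carbonyl group and a difluorophenyl ring. The carbonyl carbon is bonded to the nitrogen of a piperidine, and the piperidine carbon across the ring from that nitrogen, which bears H6, is bonded to C5 of a methylpyrazole. Next to C5 stands N2, the pyrazole nitrogen that carries a dichlorophenyl ring through the N2-C7 bond, and this bond is the moving part. The motion is the passage of two joined aromatic rings through a common plane. Of the four atoms beside the axis, N4 is bare, C5 bears a branched alkyl carbon, C3 bears a hydrogen and C9 bears a chlorine. The geometries and energies rest on a neural network potential named OrbMol v2.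

Shown only the drawing and the motion, the forecaster first weighed the outset, where the chlorine on C9 lay beside N4 and the hydrogen on C3 lay beside the branched group on C5, and judged that this crowding, against weak conjugation between the rings, would hold them strongly twisted. The passage in question was taken to be the easier of the two flat forms, as the chlorine met the lone pair of N4 instead of the piperidinyl group. Two penalties still remained at the top: H3 pressed against the substituent on C5, and the chlorine suffered electrostatic and lone-pair repulsion from N4. The forecaster softened the first by letting the piperidine rotate until H6 pointed toward the aryl ring, and judged the second milder than a steric clash with a substituted atom. Widening of the angles around N2 and C7 was thought to relieve part of the strain, and regained conjugation to repay a little more. The forecaster therefore committed to a barrier of middling height, far below that of the opposite passage, where chlorine would meet the piperidinyl group.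

The calculation followed the path from the outset through the top to the finish. At the top C5 faces C3 and N4 faces C9. The angle between the two ring planes goes from about 70° at the outset to 2° at the top and to about 75° at the finish. The guess for the twist at the start, 75°, lay about 5° too wide. The potential approximates ωB97M-V/def2-TZVPD. The geometry at the top can be read on both edges of the pair of rings. The dihedral angle C5-N2-C7-C9 is 177° at the top. On the first edge, H6 sits on the piperidine carbon bonded to C5, and H3 sits on C3 of the aryl ring. At the top, where C5 meets C3, H6···H3 is down to 1.76 Å. On the other edge, Cl8 is the chlorine bonded to C9, and N4 is the pyrazole nitrogen bonded to N2. On the edge where N4 faces C9, the closest contact at the top is N4···Cl8 at 2.80 Å. The angle N2-C7-C9 moves from 122° through 124° at the top to 121°. N2-C7 stays at 1.42 Å throughout. What does the passage cost? Values are gas-phase electronic energy, counted from the first minimum. The computation shows a barrier of 16.4 kcal/mol, with 14.3 kcal/mol for the reverse step. The path was traced from one initial conformer. The end lies 2.1 kcal/mol above the start. For the barrier the guess stood at 8.0 kcal/mol, 8.4 kcal/mol too low. Only this passage was computed, not the one that brings C5 past C9.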